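Across `c12C(c3ccc(Cl)cc3CCc1c(OC[CH:9]=[CH2:5])[c:2]cn2)=C1CCN(C(=O)C)CC1>>C1Cc2cc(ccc2C(c2nc[c:2]3[CH2:5][CH:9]COc3c21)=C1CCN(C(=O)C)CC1)Cl`, the reactant carries its unpaired electron on C2, a carbon of the pyridine ring. One ring neighbour of C2 bears the ether oxygen, and the other bears a hydrogen and stands next to the ring nitrogen. The oxygen is joined to a methylene group that carries C9, the inner alkene carbon of the allyl group, and C5 is the terminal methylene of that alkene. The step is an attack of an aryl radical on an allyl group that closes a six-membered ring. The new bond is C5-C2, which forms, and C5-C9 turns into a single bond. In the product as drawn, the unpaired electron stands on C9.

From the structures one would expect an aryl-type radical to be very reactive, since its unpaired electron should stay out of the ring. The forecaster reasoned that trading an alkene pi bond for a carbon-carbon single bond should release much energy. It concluded that the transition state should be early, with the forming bond long. The forecaster judged the tether to be the main cost. C5 would reach the in-plane radical orbital only if the allyl chain twisted. Freezing the rotations of that chain should add a further cost in free energy.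

How far apart do the reacting atoms stand at the saddle point? The computation shows C5-C2 at 2.32 Å at the saddle, alongside a C5-C9 distance of 1.35 Å at the saddle point. The alkene of the allyl group has a C5-C9 length of 1.32 Å at the path's start. The blind forecast of 2.30 Å for C5-C2 at the saddle was 0.02 Å too short.

What is the barrier? A neural network potential named OrbMol v2 produced the coordinates and energies. The scale is gas-phase free energy (Grimme's treatment of low modes, 1 atm and 298 K), from the minimum on the reactant side. The closure has a barrier of 7.0 kcal/mol. The blind guess of 8.0 kcal/mol for the barrier ended up 1.0 kcal/mol too high. The path was traced from one initial conformer.

The new ring shows a C5-C2 distance of 1.51 Å at the product end, with C5-C9 of length 1.48 Å at the product end of the path. For the step as a whole there is a reaction energy that comes to -37.6 kcal/mol from the first minimum to the last. The potential stands in for ωB97M-V/def2-TZVPD.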